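`[CH:7]#[N+:6][CH2-:2].N#CC[CH:5]=[CH2:1]>>N#CC[C@@H:5]1[CH2:2][N:6]=[CH:7][CH2:1]1`

`[CH:7]#[N+:6][CH2-:2].COC(=O)[CH:5]=[CH2:1]>>COC(=O)[C@H:5]1[CH2:2][N:6]=[CH:7][CH2:1]1`

Taken from left to right as drawn, each of the two reactions is a 1,3-dipolar cycloaddition of a nitrile ylide to an alkene.

The cyanomethyl member and the methoxycarbonyl member share the nitrile ylide on their left-hand sides, with C7 at its methine end, N6 at its centre and C2 at its methylene end. Beside it stands an alkene whose methylene carbon C1 is double-bonded to C5. On each right-hand side there is one molecule, a five-membered ring of C1, C5, C2, N6 and C7. Two bonds form in both reactions, C7-C1 and C2-C5. C1-C5 drops to a single bond, the carbon-nitrogen triple bond of the ylide appears as a double bond, and the formal charges on N6 and C2 are gone. The one group that is changed is the one on C5: cyanomethyl, attached through its methylene carbon, or methoxycarbonyl, attached through its carbonyl carbon. On both sides of each reaction this group sits directly on C5, an atom whose bonds change.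

Reactants and products keep the structures optimised at B3LYP-D3(BJ)/def2-SVP, at whichever level their energy is computed; lower means more negative or less positive, and a lower member is named only where the two differ by more than 1.0 kcal/mol; for both members the reaction energy is taken between the separate, relaxed molecules of the two sides, right-hand side less left-hand side; neither the kind of energy nor the medium changes: each number is an electronic reaction energy in the gas phase.

For the reaction energy at B3LYP/def2-SVP the calculation returns -65.6 kcal/mol for the cyanomethyl member and -64.8 kcal/mol for the methoxycarbonyl member; with a difference of 0.8 kcal/mol no lower member is named.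

The reaction energies at B3LYP-D3(BJ)/def2-SVP are -71.3 kcal/mol (the cyanomethyl member) and -70.2 kcal/mol (the methoxycarbonyl member), so that the cyanomethyl member lies 1.1 kcal/mol lower.

Run the methoxycarbonyl member's reaction forwards and the cyanomethyl member's backwards, on paper: the energy of that exchange is the methoxycarbonyl member's reaction energy less the cyanomethyl member's.

The step from B3LYP/def2-SVP to B3LYP-D3(BJ)/def2-SVP changes the reaction energy of the cyanomethyl member by -5.7 kcal/mol and that of the methoxycarbonyl member by -5.4 kcal/mol; the difference was +0.8 kcal/mol and becomes +1.1 kcal/mol: a change of 0.3 kcal/mol.

For this class the count runs over 328 pairs, which draw on 315 reactions: the median shift of a reaction energy is 7.4 kcal/mol in size, the median change of a difference 0.7 kcal/mol; eight in ten differences change by 1.3 kcal/mol or less; of 192 pairs with a lower member at B3LYP/def2-SVP, that member is still the lower at B3LYP-D3(BJ)/def2-SVP in 170, the other one in 2, and the call is too close in 20; the pairs counted for the class include this pair.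

For a pair of the class that was not counted, take the difference at B3LYP-D3(BJ)/def2-SVP to be its value at B3LYP/def2-SVP: within 1.3 kcal/mol of that value eight times out of ten; the ranking is kept in 170 of 192 ranked pairs; single reaction energies are shifted at least twice as much, 7.4 kcal/mol against 0.7 kcal/mol in the median; the counts compare one setting with the other and give no verdict on either level.

Held against that rule, this pair's difference changes by 0.3 kcal/mol, within the rule's 1.3 kcal/mol; at B3LYP/def2-SVP no lower member can be named, while at B3LYP-D3(BJ)/def2-SVP the cyanomethyl member lies lower.

How often such an estimate holds was counted on some computed cases of the class; for further cases it may hold less often.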